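A: The forecaster had the two structures in front of it, the list of bonds that change, the level and the medium. It had no number from the calculation, and it saw no geometry of the saddle point.

B: Which structures?

A: The step as drawn is `C[N:4](O)[CH2:7][C@H:5](C)[OH:3]>>C[N:4](O)[C@H:5](C)[CH2:7][OH:3]`.

B: Read that for me.

A: In the reactant, nitrogen N4 bears a methyl group and a hydroxyl group and sits on the methylene carbon C7. C7 is joined to C5, which bears a methyl group and the hydroxyl oxygen O3. In the product, N4 sits on C5 and O3 sits on C7. So C5-N4 and C7-O3 form, while C5-O3 and C7-N4 break.

B: Two substituents trade places across two neighbouring carbons. What did the forecaster make of that?

A: The forecaster reasoned that all four bonds would change at once in a four-membered array, with the nitrogen and the oxygen both bridging the two carbons. The forecaster reasoned that nothing present would support a stepwise path through a cationic intermediate.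

B: And the cost of that array?

A: The forecaster argued that the migrating atoms would pass through geometries where they were only partly bonded to both carbons. It reasoned that the lone pairs on nitrogen and oxygen would repel each other across the small ring. The forecaster concluded that the exchange would be costly, and it committed to a figure for the barrier.

B: Where would the transition state sit?

A: The forecaster reasoned that one carbon-nitrogen and one carbon-oxygen bond would simply be traded for the same pair on swapped carbons. For such a symmetric double migration it expected a central transition state, with the nitrogen about equally far from both carbons. It expected C5-N4 to be a little longer than C7-N4, since the breaking bond should keep some residual preference.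

B: Now the calculation. How high is the climb?

A: What follows is electronic energy at ωB97M-V/def2-TZVP on geometries from B3LYP-D3(BJ)/def2-SVP in the gas phase wherever nothing else is named, with each barrier counted from the minimum at the reactant end of the path. The path has a single stage, and its saddle point has a single imaginary frequency of 860i cm-1. Between the two ends, the calculation has a reaction energy in electronic energy between the minima at the two ends of the path at ωB97M-V/def2-TZVP//B3LYP-D3(BJ)/def2-SVP in the gas phase that comes to 0.4 kcal/mol. To cross from one to the other, the molecule must pass a barrier in electronic energy above the minimum at the reactant end of the path at ωB97M-V/def2-TZVP//B3LYP-D3(BJ)/def2-SVP in the gas phase that comes to 94.4 kcal/mol. The blind forecast of 58.0 kcal/mol for the barrier in electronic energy above the minimum at the reactant end of the path at ωB97M-V/def2-TZVP//B3LYP-D3(BJ)/def2-SVP in the gas phase came out 36.4 kcal/mol too low.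

B: Then the geometry. Take the bond that forms on C5.

A: For scale, the product carries C5-N4 at 1.46 Å at the product end of the path, and the optimised saddle structure carries C5-N4 at 1.82 Å at the transition state. The forecast of 2.15 Å for C5-N4 came out 0.33 Å too long.

B: And the bond that N4 leaves behind on C7?

A: Here the path opens with C7-N4 at 1.45 Å at the reactant end of the path and reaches C7-N4 at 1.77 Å at the transition state. The forecast of 2.05 Å for C7-N4 came out 0.28 Å too long.

B: What about the two bonds to the oxygen?

A: C7-O3 at the transition state, 2.07 Å, is shorter than C5-O3, 2.12 Å. Along the path C5-O3 changes before C7-O3.

B: Lengths alone leave the bonding open. What do the electrons say?

A: The charges are IAO charges and the bond orders are of Wiberg's kind, in the IAO basis, at B3LYP-D3(BJ)/def2-SVP. The oxygen shows a charge of -0.54 e on O3 at the reactant end of the path and then a charge of -0.80 e on O3 at the transition state.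

B: And the bond orders?

A: The bond order of C5-N4 at the transition state, 0.53, is larger than that of C7-O3, 0.29. Across the other pair, the bond order of C7-N4 at the transition state, 0.57, is larger than that of C5-O3, 0.26.

B: How far has each bond come on its way?

A: For the two bonds to nitrogen, C5-N4 has covered 53% of the way to its product bond order at the transition state, and C7-N4 has covered 44% of the way to its product bond order. For the two bonds to oxygen, C7-O3 has covered 27% of the way to its product bond order, and C5-O3 has covered 76% of the way to its product bond order.

B: And all four at once?

A: The four forming and breaking bonds have made 50% of their change in bond order on average. The blind forecast that the transition state would be central holds: the transition state is central.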